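Let us put the step on the board, `CCOC(=O)C/[C:5]([CH2:4]C(=O)OCC)=[O+:2]/[O-:6]>>CCOC(=O)C/[C:5](=[CH:4]\C(=O)OCC)[O:2][OH:6]`, and name what has to be made and broken: the H4-O6 bond forms and the H4-C4 bond breaks. The step drawn here, read from left to right, is a 1,4-shift of a hydrogen from the syn alkyl group of a carbonyl oxide to its end oxygen.

Now we look at the atoms around those two bonds. In the reactant, C5 is doubly bonded to O2, O2 carries the formal positive charge, and O6 is the end oxygen with the formal negative charge. C4 stands between C5 and an ester group, and H4 is one of its two hydrogens. C5 also bears a second arm, a methylene group that carries the other ester group. In the product, the former H4 is bonded to O6 and both formal charges are gone. The C4-C5 bond rises to a double bond, and the C5-O2 bond drops to a single bond. The saddle point between the two ends has the s-cis shape: the non-reacting carbonyl group on C4 has its oxygen on the same side of its bond to C4 as the forming double bond C4-C5.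

We have two questions for this saddle point. How high does it stand above the reactant? And how far does that number differ from one level of theory to another? The saddle point and the minima on both sides are optimised once, at B3LYP-D3(BJ)/def2-SVP, and each other level we call on is a single point on those geometries. The level is B3LYP-D3(BJ)/def2-SVP in the gas phase and the energies are given in electronic energy, unless something else is named; a barrier is counted from the reactant at its lowest located minimum.

How high, then? Where the geometries were found, the calculation gives a barrier in electronic energy above the reactant at its lowest located minimum at B3LYP-D3(BJ)/def2-SVP in the gas phase that comes to 11.8 kcal/mol. The single point that keeps the basis set of the optimisation brings a barrier in electronic energy above the reactant at its lowest located minimum at B3LYP/def2-SVP//B3LYP-D3(BJ)/def2-SVP in the gas phase that comes to 11.3 kcal/mol. A change of basis set leads us to a barrier in electronic energy above the reactant at its lowest located minimum at B3LYP-D3(BJ)/6-31G(d)//B3LYP-D3(BJ)/def2-SVP in the gas phase that comes to 14.0 kcal/mol. That basis set also serves the next entry on our board, a barrier in electronic energy above the reactant at its lowest located minimum at M06-2X/6-31G(d)//B3LYP-D3(BJ)/def2-SVP in the gas phase that comes to 13.5 kcal/mol. The remaining two levels share one functional and differ in basis set. The first of this pair yields a barrier in electronic energy above the reactant at its lowest located minimum at ωB97X-D/6-311+G(d,p)//B3LYP-D3(BJ)/def2-SVP in the gas phase that comes to 14.1 kcal/mol. The second yields a barrier in electronic energy above the reactant at its lowest located minimum at ωB97X-D/def2-TZVP//B3LYP-D3(BJ)/def2-SVP in the gas phase that comes to 13.4 kcal/mol.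

Now we turn to the two ends of the step, product against reactant. We begin again where the geometries were found, with a reaction energy in electronic energy between the separate, relaxed molecules of the two sides at B3LYP-D3(BJ)/def2-SVP in the gas phase that comes to -23.8 kcal/mol. Beneath it we write a reaction energy in electronic energy between the separate, relaxed molecules of the two sides at B3LYP/def2-SVP//B3LYP-D3(BJ)/def2-SVP in the gas phase that comes to -25.5 kcal/mol. The next line of the board carries a reaction energy in electronic energy between the separate, relaxed molecules of the two sides at B3LYP-D3(BJ)/6-31G(d)//B3LYP-D3(BJ)/def2-SVP in the gas phase that comes to -20.6 kcal/mol. After that comes a reaction energy in electronic energy between the separate, relaxed molecules of the two sides at M06-2X/6-31G(d)//B3LYP-D3(BJ)/def2-SVP in the gas phase that comes to -23.8 kcal/mol. The pair that closes the column has a reaction energy in electronic energy between the separate, relaxed molecules of the two sides at ωB97X-D/6-311+G(d,p)//B3LYP-D3(BJ)/def2-SVP in the gas phase that comes to -21.1 kcal/mol. Its partner has a reaction energy in electronic energy between the separate, relaxed molecules of the two sides at ωB97X-D/def2-TZVP//B3LYP-D3(BJ)/def2-SVP in the gas phase that comes to -21.6 kcal/mol.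

That leaves our second question, and we go back to the barriers, taking each level in the same order against the one that supplied the geometries. For the single point on the same basis set, in electronic energy in the gas phase, the change from B3LYP-D3(BJ)/def2-SVP to B3LYP/def2-SVP//B3LYP-D3(BJ)/def2-SVP moves the barrier, counted from the reactant at its lowest located minimum, by 0.5 kcal/mol, which counts as about the same. With the change of basis set, in electronic energy in the gas phase, the change from B3LYP-D3(BJ)/def2-SVP to B3LYP-D3(BJ)/6-31G(d)//B3LYP-D3(BJ)/def2-SVP raises the barrier, counted from the reactant at its lowest located minimum, by 2.2 kcal/mol. For the next entry, in electronic energy in the gas phase, the change from B3LYP-D3(BJ)/def2-SVP to M06-2X/6-31G(d)//B3LYP-D3(BJ)/def2-SVP raises the barrier, counted from the reactant at its lowest located minimum, by 1.7 kcal/mol. Moving to the closing pair, in electronic energy in the gas phase, the change from B3LYP-D3(BJ)/def2-SVP to ωB97X-D/6-311+G(d,p)//B3LYP-D3(BJ)/def2-SVP raises the barrier, counted from the reactant at its lowest located minimum, by 2.3 kcal/mol. For its partner, in electronic energy in the gas phase, the change from B3LYP-D3(BJ)/def2-SVP to ωB97X-D/def2-TZVP//B3LYP-D3(BJ)/def2-SVP raises the barrier, counted from the reactant at its lowest located minimum, by 1.6 kcal/mol.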